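Before any number is quoted, what do the drawn structures say? The first reactant, `Cl[C:5]#[N+:3][O-:2]`, is a chain of three reacting atoms: C5 bears a chlorine, N3 carries the formal positive charge and O2 the formal negative one. The second reactant, `COC(=O)[C:9](CO)=[CH2:8]`, has its reacting double bond between C8 and C9. C8 is an unsubstituted methylene end. C9 carries both the methyl ester group and the hydroxymethyl group. The product `COC(=O)[C@:9]1(CO)[O:2][N:3]=[C:5](Cl)[CH2:8]1` is a ring of five atoms as drawn, holding O2, N3, C5, C8 and C9.

Two new bonds are needed: C5-C8 forms and O2-C9 forms. The bond C8-C9 drops to a single bond. The triple bond between C5 and N3 is drawn as a double bond in the product. The sceptic's questions come next. How high is the barrier of this step? Counted from where? And how does the answer depend on the method that supplies the energy?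

A figure means nothing until its convention is fixed: unless something else is named, an energy here is an electronic energy at ωB97M-V/def2-TZVP on geometries from B3LYP-D3(BJ)/def2-SVP in the gas phase, and a barrier is counted from the separated molecules. Under that convention the calculation finds a barrier in electronic energy above the separated molecules at ωB97M-V/def2-TZVP//B3LYP-D3(BJ)/def2-SVP in the gas phase that comes to 6.3 kcal/mol.

Is that the only legitimate starting point? The two partners also form a complex ahead of the saddle point, and from there the same saddle point shows a barrier in electronic energy above the complex of the two partners at ωB97M-V/def2-TZVP//B3LYP-D3(BJ)/def2-SVP in the gas phase that comes to 10.6 kcal/mol. How far apart do the two zeros lie at the level that produced the geometries? There, counted from the complex of the two partners the barrier in electronic energy at B3LYP-D3(BJ)/def2-SVP in the gas phase is 6.8 kcal/mol higher than counted from the separated molecules. The depth of the complex is no sharp number here: in a double-zeta basis close partners borrow each other's basis functions, and that lowers both the complex and the transition state by a few kcal/mol against the separated molecules.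

What happens when the geometries stay fixed and only the method for the energy is exchanged? Side by side, keeping the structures of the saddle point and of the minima on both sides as B3LYP-D3(BJ)/def2-SVP gave them, the barrier in electronic energy above the separated molecules in the gas phase is 1.0 kcal/mol at B3LYP-D3(BJ)/def2-SVP, 9.3 kcal/mol at M06-2X/def2-TZVP, 4.2 kcal/mol at PBE0-D3(BJ)/def2-TZVP, 6.0 kcal/mol at ωB97X-D/6-311+G(d,p) and 6.3 kcal/mol at ωB97M-V/def2-TZVP. Against the geometry's own level each shift can be stated singly. For one functional, in electronic energy in the gas phase, the change from B3LYP-D3(BJ)/def2-SVP to PBE0-D3(BJ)/def2-TZVP//B3LYP-D3(BJ)/def2-SVP raises the barrier, counted from the separated molecules, by 3.2 kcal/mol. For another, in electronic energy in the gas phase, the change from B3LYP-D3(BJ)/def2-SVP to ωB97X-D/6-311+G(d,p)//B3LYP-D3(BJ)/def2-SVP raises the barrier, counted from the separated molecules, by 5.0 kcal/mol. For a third, in electronic energy in the gas phase, the change from B3LYP-D3(BJ)/def2-SVP to M06-2X/def2-TZVP//B3LYP-D3(BJ)/def2-SVP raises the barrier, counted from the separated molecules, by 8.3 kcal/mol.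

What does a surrounding medium do to the count? Four cases can be asked about, one after another. In one case, going from the gas phase to a conductor-like polarizable continuum model of acetonitrile at B3LYP-D3(BJ)/def2-SVP, in electronic energy, raises the barrier, counted from the separated molecules, by 1.3 kcal/mol. In a second case, going from the gas phase to the SMD (solvation model based on density) continuum model of acetonitrile at B3LYP-D3(BJ)/def2-SVP, in electronic energy, moves the barrier, counted from the separated molecules, by 0.3 kcal/mol, which counts as about the same. In a third case, going from the gas phase to a conductor-like polarizable continuum model of toluene at B3LYP-D3(BJ)/def2-SVP, in electronic energy, moves the barrier, counted from the separated molecules, by 0.8 kcal/mol, which counts as about the same. In the fourth case, going from the gas phase to the SMD (solvation model based on density) continuum model of toluene at B3LYP-D3(BJ)/def2-SVP, in electronic energy, moves the barrier, counted from the separated molecules, by 0.5 kcal/mol, which counts as about the same.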